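Notes to self on one change. Start with the drawing: `C/[N+:1]([O-:5])=[CH:2]/C1CC1.C/[CH:8]=[CH:9]\OC(F)(F)F>>C[N:1]1[O:5][C@H:8](C)[C@H:9](OC(F)(F)F)[C@@H:2]1C1CC1`. On the nitrone, N1 carries a methyl group, C2 carries a cyclopropyl group, and O5 is the other reacting end. On the alkene, C8 carries a methyl group and C9 carries the trifluoromethoxy group, attached through its oxygen atom. The second member has a different alkene, `C/[CH:8]=[CH:9]\C(F)(F)F`, with the trifluoromethyl group on C9, attached through its carbon atom. Everything else stays as drawn. The varied group therefore sits directly on an atom that gains a bond: C2-C9 forms, and O5-C8 forms in the same step. Both members have an exo transition state.

From the structures one would expect the nitrone to react fastest with an alkene whose empty orbital is low. The forecaster reasoned that the trifluoromethyl group would pull strongly through the bonds and lower that orbital. It reasoned that this group would also stabilize negative charge developing on C9. The trifluoromethoxy group was thought to withdraw as well. The forecaster argued that its oxygen lone pairs would push some electron density back into the alkene at C9. That push should partly cancel the lowering of the orbital and should leave the assigned bonds electronically mismatched for this member. The forecaster expected the trifluoromethyl member to have the lower barrier and guessed a size for the gap.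

Energies are given in electronic energy at ωB97M-V/def2-TZVP//B3LYP-D3(BJ)/def2-SVP in the gas phase and a barrier is counted from the separated molecules, unless something else is named. The blind forecast that the trifluoromethyl member would have the lower barrier holds: the barrier in electronic energy above the separated molecules at ωB97M-V/def2-TZVP//B3LYP-D3(BJ)/def2-SVP in the gas phase for the trifluoromethyl member, 11.4 kcal/mol, is lower than that for the trifluoromethoxy member, 15.5 kcal/mol. Now the size of the gap: the blind forecast of 2.5 kcal/mol for the gap by which the trifluoromethyl member would lie below the other, both barriers taken in electronic energy above the separated molecules at ωB97M-V/def2-TZVP//B3LYP-D3(BJ)/def2-SVP in the gas phase, came out 1.6 kcal/mol too small, which counts as a hit. In the calculation, the barrier in electronic energy above the separated molecules at ωB97M-V/def2-TZVP//B3LYP-D3(BJ)/def2-SVP in the gas phase of the trifluoromethyl member lies 4.1 kcal/mol below that of the trifluoromethoxy member.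

Next, the two transition states. Bond orders are Wiberg bond orders in the IAO basis and charges are IAO charges, at B3LYP-D3(BJ)/def2-SVP. Taking the two new bonds and the oxygen end at once, the two members are about the same in the share of its change in bond order that C2-C9 has made, the share of its change in bond order that O5-C8 has made and the charge on O5, all at the transition state. Within the trifluoromethoxy member, O5-C8 and C2-C9 are about equally far along at the transition state of the trifluoromethoxy member.

Now the atom that carries the change. At C9, the charge on C9 at the transition state of the trifluoromethoxy member, -0.04 e, is more positive than that at the transition state of the trifluoromethyl member, -0.28 e. Its alkene neighbour comes next: at C8, the charge on C8 at the transition state of the trifluoromethoxy member, -0.06 e, is more negative than that at the transition state of the trifluoromethyl member, -0.03 e. On the nitrone side, the calculation has C2 with a charge of -0.03 e at the transition state of the trifluoromethoxy member and C2 with a charge of -0.01 e at the transition state of the trifluoromethyl member.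

Then the end of the step. The product of the trifluoromethoxy member is `C[C@H]1ON(C)[C@@H](C2CC2)[C@H]1OC(F)(F)F`, and its ring has five atoms. For the two members, the reaction energy in electronic energy between the separate, relaxed molecules of the two sides at ωB97M-V/def2-TZVP//B3LYP-D3(BJ)/def2-SVP in the gas phase for the trifluoromethyl member, -34.5 kcal/mol, is lower than that for the trifluoromethoxy member, -32.6 kcal/mol.

The calculation also holds a second pair of barriers: the barrier in electronic energy above the separated molecules at B3LYP-D3(BJ)/def2-SVP in the gas phase for the trifluoromethyl member, 5.3 kcal/mol, is lower than that for the trifluoromethoxy member, 9.7 kcal/mol.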